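`C/[CH:3]=[CH:8]/[CH-:4][N+:7]#[C:5]c1ccc([N+](=O)[O-])cc1>>C[C@@H:3]1[CH:8]=[CH:4][N:7]=[C:5]1c1ccc([N+](=O)[O-])cc1`

`C/[CH:3]=[CH:8]/[CH-:4][N+:7]#[C:5]c1ccc(F)cc1>>C[C@H:3]1[CH:8]=[CH:4][N:7]=[C:5]1c1ccc(F)cc1`

The pair shown is made of two reactions of a single class: each time, from left to right as drawn, a 1,5-electrocyclisation of a C-vinyl nitrile ylide.

The single change between the two left-hand structures, and again, stereo marks aside, between the two right-hand ones, is one group on the aryl ring: the 4-nitrophenyl member has a nitro group where the 4-fluorophenyl member has a fluorine atom. The products are drawn with opposite configurations at C3, but that choice is arbitrary, as each reaction gives both enantiomers. On the left-hand side each member is an open chain. C3, which bears a methyl group, is double-bonded to C8; C8 is single-bonded to C4; C4 is bonded to N7; N7 is triple-bonded to C5, and C5 bears the aryl ring. C4 carries a negative formal charge and N7 a positive one. The right-hand side of each member is a five-membered ring of four carbon atoms and one nitrogen atom. The bond C5-C3 is new and closes this ring. C8-C3 drops to a single bond, C4-C8 rises to a double bond, and the triple bond C5-N7 is a double bond on the right-hand side. The formal charges on C4 and N7 are gone. These changes are the same in both members. The aryl ring is bonded to C5 on both sides, and C5 is an atom whose bonds change. The changed group stands on the ring carbon opposite the one bonded to C5, so it sits on no atom whose bonds change and next to none: on each side it is further off.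

One definition serves both members: right-hand side less left-hand side, taken between the reactant and the product, each at its lowest located minimum; the structures of reactants and products were optimised once, at B3LYP-D3(BJ)/def2-SVP, and both levels use them; a difference of 1.0 kcal/mol or less is too close to call; above that, the lower reaction energy is the more negative or less positive one; the four reaction energies are electronic energies, computed for the gas phase.

For the reaction energy at B3LYP-D3(BJ)/def2-SVP the calculation returns -39.5 kcal/mol for the 4-nitrophenyl member and -39.1 kcal/mol for the 4-fluorophenyl member; neither is named as the lower, since 0.4 kcal/mol is too close to call.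

At ωB97M-V/def2-TZVP the 4-nitrophenyl member shows a reaction energy of -50.2 kcal/mol, the 4-fluorophenyl member one of -48.2 kcal/mol; the 4-nitrophenyl member's reaction energy is the lower of the two, by 2.0 kcal/mol.

On paper, the 4-fluorophenyl member's reaction forwards and the 4-nitrophenyl member's backwards add up to an exchange, whose energy is the 4-fluorophenyl member's reaction energy less the 4-nitrophenyl member's.

On going from B3LYP-D3(BJ)/def2-SVP to ωB97M-V/def2-TZVP the reaction energy of the 4-nitrophenyl member shifts by -10.7 kcal/mol, the one of the 4-fluorophenyl member by -9.1 kcal/mol; that takes the difference from +0.4 kcal/mol to +2.0 kcal/mol: a change of 1.6 kcal/mol.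

For this class the count runs over 121 pairs, which draw on 108 reactions: 0.7 kcal/mol is the median size of a difference's change, 8.6 kcal/mol that of a reaction energy's shift; in eight pairs out of ten the change is 1.2 kcal/mol or less; ranking is possible at B3LYP-D3(BJ)/def2-SVP for 82 pairs: at ωB97M-V/def2-TZVP the ranking comes out the same in 77, opposite in none, too close to call in 5; the pairs counted for the class include this pair.

For one more pair from the class, the difference at B3LYP-D3(BJ)/def2-SVP serves as the estimate at ωB97M-V/def2-TZVP, to within 1.2 kcal/mol eight times out of ten; the lower member stays the lower in 77 of 82 pairs that can be ranked; single reaction energies are shifted at least twice as much, 8.6 kcal/mol against 0.7 kcal/mol in the median; the 1.2 kcal/mol reflects how the differences scatter, not how accurate either level is.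

In this pair the difference changes by 1.6 kcal/mol, outside the rule's 1.2 kcal/mol; no ranking can be given at B3LYP-D3(BJ)/def2-SVP; at ωB97M-V/def2-TZVP the 4-nitrophenyl member is the lower.

How often such an estimate holds was counted on some computed cases of the class; for further cases it may hold less often.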